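`C=C[N:7]=[N+:8]=[N-:1].C[C:6](C1CCCC1)=[CH2:5]`

Only one thing differs between these two reactions, and that is the group on N7: a vinyl group in one member, a cyanomethyl group in the other. Here is the vinyl member, drawn with its labels: `C=C[N:7]=[N+:8]=[N-:1].C[C:6](C1CCCC1)=[CH2:5]>>C=C[N:7]1[N:8]=[N:1][C@@:6](C)(C2CCCC2)[CH2:5]1`. And here is the cyanomethyl member: `N#CC[N:7]=[N+:8]=[N-:1].C[C:6](C1CCCC1)=[CH2:5]>>C[C@:6]1(C2CCCC2)[N:1]=[N:8][N:7](CC#N)[CH2:5]1`. The alkene is the same in both, `C=C(C)C1CCCC1`.

Read the drawings with me. N7 carries the varied group, N8 stands in the middle of the azide chain, and N1 is the other end of that chain. C5 is the methylene end of the alkene, and C6 bears the methyl group and the cyclopentyl ring. Two bonds form, N7-C5 and N1-C6, and they close a ring through N7, N8, N1, C6 and C5.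

Where does the varied group sit, then? Directly on N7, an atom that gains a bond. N1, the atom that gains the other new bond, lies at the opposite end of the azide chain.

That leaves you with two questions. Does this one change shift the barrier at all? And does it touch the bond forming at N7 differently from the bond forming at N1?

Take the energy question now. As a convention for what comes, energies are given in electronic energy at ωB97M-V/def2-TZVP//B3LYP-D3(BJ)/def2-SVP in the gas phase and a barrier is counted from the separated molecules, unless something else is named. In the calculation, going from the cyanomethyl member to the vinyl member raises the barrier in electronic energy above the separated molecules at ωB97M-V/def2-TZVP//B3LYP-D3(BJ)/def2-SVP in the gas phase by 2.4 kcal/mol, from 18.6 kcal/mol to 21.0 kcal/mol.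

So what do you find at the two transition states? Which bond do you ask about first? N7-C5, the bond on the atom that carries the group. Then comes N1-C6, at the other end of the chain. You need one definition here: bond orders are Wiberg bond orders in the IAO basis, at B3LYP-D3(BJ)/def2-SVP. How far has each bond come in each member, and how evenly do the two move? The two members are about the same in the mean share of their change in bond order that the two forming bonds have made, the share of its change in bond order that N7-C5 has made, the share of its change in bond order that N1-C6 has made and the synchronicity, all at the transition state.

Where on the path do these saddle points stand? The transition state is early in both members.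

And where does the step end? Each member closes to its own five-membered ring, `C=CN1C[C@](C)(C2CCCC2)N=N1` for vinyl and `C[C@@]1(C2CCCC2)CN(CC#N)N=N1` for cyanomethyl. As computed, the reaction energy in electronic energy between the separate, relaxed molecules of the two sides at ωB97M-V/def2-TZVP//B3LYP-D3(BJ)/def2-SVP in the gas phase for the cyanomethyl member, -36.5 kcal/mol, and that for the vinyl member, -35.5 kcal/mol, are about the same.

What about the barrier at the geometry's own level? There the calculation finds that the barrier in electronic energy above the separated molecules at B3LYP-D3(BJ)/def2-SVP in the gas phase for the cyanomethyl member, 12.2 kcal/mol, is lower than that for the vinyl member, 14.2 kcal/mol.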